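`COC(=O)[C@@]1(CO)C[C@:8]2(C)[N:9]=[CH:6][C@H:4]1[N:7]=[N:1]2`

Two bonds have to break: C8-N1 and N7-C4. N1-N7 rises to a triple bond in the same step, and this pair of nitrogens leaves as dinitrogen, `N#N`. In what stays behind, C8-N9 rises to a double bond, C6-N9 drops to a single bond and C4-C6 rises to a double bond. No bond forms between atoms that were unconnected in the reactant.

The reactant is `COC(=O)[C@@]1(CO)C[C@]2(C)N=C[C@H]1N=N2`, with labels `COC(=O)[C@@]1(CO)C[C@:8]2(C)[N:9]=[CH:6][C@H:4]1[N:7]=[N:1]2`. It is a bicycle of eight ring atoms: two bridgehead carbons joined by three bridges of two atoms each, which gives three six-membered rings. The bridgeheads are C8 and C4. The first bridge is the nitrogen pair, with N1 on C8 and N7 on C4. The second bridge runs from C8 through N9 and C6 to C4, with a double bond between N9 and C6 and one hydrogen on C6. The third bridge is all carbon: an unlabelled methylene on C8 and an unlabelled quaternary carbon on C4.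

Now the groups. C8 has four neighbours other than hydrogen: N1, N9, the methylene carbon and a methyl group. C4 has N7, C6, the quaternary carbon and one hydrogen. The quaternary carbon, next to C4, carries a methyl ester group and a hydroxymethyl group.

The product is `COC(=O)[C@]1(CO)[CH:4]=[CH:6][N:9]=[C:8](C)C1`, a single six-membered ring with one nitrogen in it. Going round from C8, the ring runs through N9, C6, C4, the quaternary carbon and the methylene, then back to C8. The methyl group stays on C8, and C6 and C4 keep one hydrogen each. The ester and hydroxymethyl groups both stay on the quaternary carbon, which remains a stereocentre, while C8 and C4 stop being stereocentres.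

For this reaction's class there is a card, counted over 40 reactions that we computed ourselves; as drawn, each is a retro-Diels-Alder loss of dinitrogen from the bicyclic adduct of an azine and an alkene, and each has a path that joins its two ends; all of them start from the adduct of a 1,2,4-triazine and a 1,1-disubstituted alkene. The level is ωB97M-V/def2-TZVP//B3LYP-D3(BJ)/def2-SVP in the gas phase, the energies are electronic, and a barrier counts from the minimum at the reactant end of the path. From 9.3 kcal/mol to 11.2 kcal/mol run the middle eight tenths of the card's barriers; the median of all is 10.2 kcal/mol. As an estimate for a member left out, the median of the others has a mean absolute error of 0.7 kcal/mol; for 100% of the members it lies within two kcal/mol. For this reaction the estimate, the median of the other members, is 10.3 kcal/mol. The calculation gives a barrier of 9.7 kcal/mol. Against the card's middle eight tenths this barrier lies inside the span. At 0.6 kcal/mol too high, the estimate's miss is about as large as the card's mean error of 0.7 kcal/mol. At the saddle point, for C8-N1 the card's middle eight tenths run from 1.80 Å to 1.87 Å, the card's estimate is 1.82 Å, the calculated length 1.79 Å; for N7-C4 the card's middle eight tenths run from 1.77 Å to 1.84 Å, the card's estimate is 1.82 Å, the calculated length 1.84 Å. By how far its bonds have changed, this is an early transition state.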